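`CC(=O)[C:10]1=[C:1](C(C)(C)C)[O:8][C:4](=[O:3])[C:5]1=[O:7]>>CC(=O)[C:10]([C:1](C(C)(C)C)=[O:8])=[C:5]=[O:7].[C-:4]#[O+:3]`

`CC(C)(C)[C:1]1=[C:10](c2ccncc2)[C:5](=[O:7])[C:4](=[O:3])[O:8]1>>CC(C)(C)[C:1]([C:10](c1ccncc1)=[C:5]=[O:7])=[O:8].[C-:4]#[O+:3]`

Read from left to right, both reactions drawn here are of one class: each is a loss of carbon monoxide from a furan-2,3-dione to an alpha-oxoketene.

The single change between the two structures is the group on C10: an acetyl group in the acetyl member, a 4-pyridyl group in the 4-pyridyl member. Each reactant is built on a five-membered ring of four carbon atoms and one oxygen atom. In that ring C10 is double-bonded to C1, which carries a tert-butyl group; C1 is joined to the ring oxygen O8; O8 is joined to C4, a carbonyl carbon bearing O3; C4 is joined to C5, a further carbonyl carbon bearing O7; and C5 is bonded back to C10. In both members two bonds break, O8-C4 and C4-C5, and no bond forms. C4 leaves with O3 as carbon monoxide. In the open chain that remains, O8-C1 rises to a double bond, C10-C1 drops to a single bond, and C5-C10 rises to a double bond; in the carbon monoxide, C4-O3 rises to a triple bond. C10, the atom bearing the varied group, belongs to neither breaking bond; it stands next to C5, which loses C4-C5, and next to C1. The products are carbon monoxide and the alpha-oxoketene, in which C10 carries the varied group, the ketene carbon C5 with O7, and the carbonyl carbon C1 with O8 and the tert-butyl group.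

The zero of both barriers is the reactant at its lowest located minimum; two barriers that lie 1.0 kcal/mol or less apart count as too close to call; the energies at both levels rest on the geometries optimised at B3LYP-D3(BJ)/def2-SVP; the kind of energy and the medium stay the same throughout: electronic energy, in the gas phase. At B3LYP-D3(BJ)/def2-SVP one finds a barrier of 33.2 kcal/mol for the acetyl member and of 34.0 kcal/mol for the 4-pyridyl member; at 0.8 kcal/mol apart the two are too close to call. At B3LYP-D3(BJ)/def2-TZVP, the acetyl member has a barrier of 29.0 kcal/mol and the 4-pyridyl member one of 30.6 kcal/mol, a gap of 1.6 kcal/mol with the acetyl member as the lower. Between B3LYP-D3(BJ)/def2-SVP and B3LYP-D3(BJ)/def2-TZVP the two barriers move by -4.2 kcal/mol (the acetyl member) and -3.4 kcal/mol (the 4-pyridyl member); taken as the 4-pyridyl member's barrier less the acetyl member's, the gap is +0.8 kcal/mol at B3LYP-D3(BJ)/def2-SVP and +1.6 kcal/mol at B3LYP-D3(BJ)/def2-TZVP, a move of 0.8 kcal/mol. Over 391 counted pairs, made of 284 reactions of this class, the median size of a barrier's move is 3.5 kcal/mol, that of a gap's move 0.2 kcal/mol; 0.7 kcal/mol or less is the move of eight gaps in ten; taken over the 226 pairs whose gap is called at B3LYP-D3(BJ)/def2-SVP: the same order at B3LYP-D3(BJ)/def2-TZVP in 209, the other order in none, too close to call in 17; the class's count takes in this pair too. Turning to a further pair of the class, what the gap is at B3LYP-D3(BJ)/def2-SVP serves as the estimate at B3LYP-D3(BJ)/def2-TZVP, and eight of ten stay within 0.7 kcal/mol of that; the barriers themselves move at least twice as far: 3.5 kcal/mol in the median against 0.2 kcal/mol; these numbers are on the change of level alone, not on how true either level is. With 0.8 kcal/mol, the move of this pair's gap lies beyond the allowance of 0.7 kcal/mol; and an order that cannot be called at B3LYP-D3(BJ)/def2-SVP is called at B3LYP-D3(BJ)/def2-TZVP: the lower barrier is the acetyl member's.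

How often such an estimate holds was counted on some computed cases of the class; for further cases it may hold less often.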